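Consider the groups on the reacting atoms in this step: `COC(=O)[N-:1][N+:7](C)=[CH2:2].C/[CH:8]=[CH:5]\OC(F)(F)F>>COC(=O)[N:1]1[N:7](C)[CH2:2][C@H:8](C)[C@@H:5]1OC(F)(F)F`. N1 carries the ester group and the formal negative charge. Its neighbour N7 carries a methyl group and the formal positive charge, and it is double-bonded to the methylene end C2. On the alkene, C8 bears a methyl group, and C5 bears the oxygen of a trifluoromethoxy group. The drawing pairs the ends in this way: the methylene end C2 meets the methyl-bearing C8, and the ester-bearing N1 meets C5. The new bonds are C2-C8 and N1-C5, and the product as drawn is a five-membered ring of N1, N7, C2, C8 and C5. C2-N7 drops to a single bond, and C8-C5 drops to a single bond.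

The step drawn here, read from left to right, is a 1,3-dipolar cycloaddition of an azomethine imine to an alkene.

The saddle point has the endo shape, with methyl as the reference group. It was optimised at B3LYP-D3(BJ)/def2-SVP, as were the minima on both sides, and every other level in this discussion is a single point on those geometries. How high is the barrier at the level of the geometry? How far does that number differ at each of the other levels? And what reaction energy does each level assign to the drawn step?

What follows is electronic energy at B3LYP-D3(BJ)/def2-SVP in the gas phase, with each barrier counted from the separated molecules, wherever nothing else is named. The first single point changes the basis set alone, and going from B3LYP-D3(BJ)/def2-SVP to B3LYP-D3(BJ)/def2-TZVP//B3LYP-D3(BJ)/def2-SVP, in electronic energy in the gas phase, raises the barrier, counted from the separated molecules, by 6.6 kcal/mol. With a second functional in the single point, going from B3LYP-D3(BJ)/def2-SVP to M06-2X/def2-TZVP//B3LYP-D3(BJ)/def2-SVP, in electronic energy in the gas phase, raises the barrier, counted from the separated molecules, by 7.8 kcal/mol. With a third, going from B3LYP-D3(BJ)/def2-SVP to PBE0-D3(BJ)/def2-TZVP//B3LYP-D3(BJ)/def2-SVP, in electronic energy in the gas phase, raises the barrier, counted from the separated molecules, by 5.1 kcal/mol. With a fourth, going from B3LYP-D3(BJ)/def2-SVP to ωB97M-V/def2-TZVP//B3LYP-D3(BJ)/def2-SVP, in electronic energy in the gas phase, raises the barrier, counted from the separated molecules, by 6.5 kcal/mol. A fifth functional comes with a basis set from another family, and there going from B3LYP-D3(BJ)/def2-SVP to ωB97X-D/6-311+G(d,p)//B3LYP-D3(BJ)/def2-SVP, in electronic energy in the gas phase, raises the barrier, counted from the separated molecules, by 5.5 kcal/mol.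

Now the barriers themselves, in the same order. Level after level on the same structures (the saddle point and the minima on both sides, from B3LYP-D3(BJ)/def2-SVP), the barrier in electronic energy above the separated molecules in the gas phase reads 2.5 kcal/mol at B3LYP-D3(BJ)/def2-SVP, 9.1 kcal/mol at B3LYP-D3(BJ)/def2-TZVP, 10.3 kcal/mol at M06-2X/def2-TZVP, 7.6 kcal/mol at PBE0-D3(BJ)/def2-TZVP, 9.0 kcal/mol at ωB97M-V/def2-TZVP and 8.0 kcal/mol at ωB97X-D/6-311+G(d,p).

The reaction energy takes up the last of the three questions, again level by level. For the drawn step, the calculation gives a -53.9 kcal/mol reaction energy at B3LYP-D3(BJ)/def2-SVP in the gas phase, in electronic energy, between the separate, relaxed molecules of the two sides. Single points on the same minima give a -44.4 kcal/mol reaction energy at B3LYP-D3(BJ)/def2-TZVP//B3LYP-D3(BJ)/def2-SVP in the gas phase, in electronic energy, between the separate, relaxed molecules of the two sides and a -52.2 kcal/mol reaction energy at M06-2X/def2-TZVP//B3LYP-D3(BJ)/def2-SVP in the gas phase, in electronic energy, between the separate, relaxed molecules of the two sides. The next two levels in the series give a -54.5 kcal/mol reaction energy at PBE0-D3(BJ)/def2-TZVP//B3LYP-D3(BJ)/def2-SVP in the gas phase, in electronic energy, between the separate, relaxed molecules of the two sides and a -56.2 kcal/mol reaction energy at ωB97M-V/def2-TZVP//B3LYP-D3(BJ)/def2-SVP in the gas phase, in electronic energy, between the separate, relaxed molecules of the two sides. The series closes with a -57.0 kcal/mol reaction energy at ωB97X-D/6-311+G(d,p)//B3LYP-D3(BJ)/def2-SVP in the gas phase, in electronic energy, between the separate, relaxed molecules of the two sides.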